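`C[SiH:8](C)[CH2:2][CH:9]=[O:4]>>C[SiH:8](C)[O:4][CH:9]=[CH2:2]`

`C[SiH:8](C)[CH2:2][C:9](c1ccncc1)=[O:4]>>C[SiH:8](C)[O:4][C:9](c1ccncc1)=[CH2:2]`

Each of the two reactions drawn here, read from left to right, is a 1,3-shift of a silyl group from carbon to oxygen.

One group separates the two reactions: C9 bears a hydrogen atom in the hydrogen member and a 4-pyridyl ring, attached through the ring carbon opposite the nitrogen, in the 4-pyridyl member. The reactant of the hydrogen member is an aldehyde, and that of the 4-pyridyl member is a ketone. In each reactant, C9 is the carbonyl carbon, double-bonded to O4 and single-bonded to the methylene carbon C2. C2 also carries Si8, a silicon atom with two methyl groups and one hydrogen. In both reactions the new bond Si8-O4 forms and Si8-C2 breaks. C2-C9 rises to a double bond, and C9-O4 drops to a single bond. The varied group sits directly on C9, an atom that keeps its three neighbours throughout. It therefore stands next to C2 and O4, the two atoms at which Si8 changes its bond. Each product is a silyl enol ether: O4 links the dimethylsilyl group to C9, and C2 is a terminal methylene carbon.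

The two barriers have the same kind of zero: the reactant at its lowest located minimum; the kind of energy and the level stay the same throughout: electronic energy, at B3LYP-D3(BJ)/def2-SVP; the energies in both media rest on the geometries optimised in the gas phase; two barriers that lie 1.0 kcal/mol or less apart count as too close to call. The barriers in the gas phase are 35.0 kcal/mol for the hydrogen member and 33.8 kcal/mol for the 4-pyridyl member, a gap of 1.2 kcal/mol with the 4-pyridyl member as the lower. In a conductor-like polarizable continuum model of acetonitrile one finds a barrier of 36.0 kcal/mol for the hydrogen member and of 35.4 kcal/mol for the 4-pyridyl member, a gap of 0.6 kcal/mol: too close to call. Between the gas phase and the conductor-like model of acetonitrile the two barriers move by +1.0 kcal/mol (the hydrogen member) and +1.6 kcal/mol (the 4-pyridyl member); the 4-pyridyl member's barrier less the hydrogen member's makes a gap of -1.2 kcal/mol before the change and of -0.6 kcal/mol after, a move of 0.6 kcal/mol. For the 196 pairs counted in this class, which 185 reactions make up, 0.8 kcal/mol is the median size of a barrier's move and 0.5 kcal/mol that of a gap's; eight of ten gaps move by 0.9 kcal/mol or less; of the 127 pairs whose gap is called in the gas phase, the order in the conductor-like model of acetonitrile is the same in 114, the reverse in none and too close to call in 13; this pair is among those counted. With a further pair of the class in view, carry the gap over from the gas phase to the conductor-like model of acetonitrile unchanged and allow 0.9 kcal/mol, which covers eight cases of ten; a single barrier moves further, though by less than twice as much: 0.8 kcal/mol in the median against 0.5 kcal/mol; how true the continuum model is lies outside these numbers. Worked on this pair: a move of 0.6 kcal/mol, within the allowance of 0.9 kcal/mol; the pair's order, called in the gas phase, comes too close to call in the conductor-like model of acetonitrile.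

How often such an estimate holds was counted on some computed cases of the class; for further cases it may hold less often.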